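Study note on one step. At the top of this step, where exactly does the moving atom stand?

The reaction as drawn: `C[O:3][C:6][CH2:9]c1cccc(C(F)(F)F)c1>>C[O:3]/[CH:6]=[CH:9]\c1cccc(C(F)(F)F)c1`. As drawn, from left to right, this step is a 1,2-shift of hydrogen in a singlet carbene.

Start with the left side. C6 is bonded to only two atoms, O3 of the methoxy group and C9. C9 carries two hydrogens, one of them H9, and a benzene ring with a trifluoromethyl group meta to C9. On the right side the former H9 is bonded to C6. One bond forms, H9-C6, and one breaks, H9-C9, while C9-C6 rises to a double bond. The ring and its trifluoromethyl group stay as drawn on both sides, as does the methoxy group.

Open points for the saddle point: is H9 closer to C9 or to C6? How far has each of its two bonds come? Where between the two ends does the structure lie? Then: how high is the climb, and where does the step end?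

The path opens with an H9-C9 distance of 1.10 Å at the reactant end of the path and closes with an H9-C6 distance of 1.10 Å at the product end of the path. Between those ends stands the saddle point, with a single imaginary frequency of 1443i cm-1. H9 stands there with H9-C6 at 1.32 Å and H9-C9 at 1.32 Å at the transition state.

Next, how far has each bond come in terms of bonding? The bond orders are of Wiberg's kind, in the IAO basis and the charges are IAO charges, at B3LYP-D3(BJ)/def2-SVP. H9-C6 stands at 47% of its change in bond order at the transition state, and H9-C9 stands at 51% of its change in bond order. The actual values there are a bond order of 0.44 for H9-C6 and a bond order of 0.46 for H9-C9. The two other bonds at C6 come in with a bond order of 1.42 for C9-C6 and a bond order of 1.23 for O3-C6. The step as a whole carries a synchronicity of 0.96 at the transition state.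

Which atoms take up charge on the way to the saddle point? H9 carries 0.16 e on H9 at the reactant end of the path and 0.24 e on H9 at the transition state. C6 carries 0.00 e on C6 at the reactant end of the path and -0.09 e on C6 at the transition state.

And the position between the two ends? This is a central transition state, and the path runs in one stage.

Now the height of the climb. Unless something else is named, an energy here is an enthalpy at ωB97M-V/def2-TZVP on geometries from B3LYP-D3(BJ)/def2-SVP in the gas phase, and a barrier is counted from the reactant at its lowest located minimum. In the calculation, the barrier in enthalpy above the reactant at its lowest located minimum in the gas phase, always with the saddle point and the minima on both sides as optimised at B3LYP-D3(BJ)/def2-SVP, comes to 20.6 kcal/mol at B3LYP-D3(BJ)/def2-SVP, 22.2 kcal/mol at B3LYP-D3(BJ)/def2-TZVP, 21.9 kcal/mol at M06-2X/def2-TZVP, 20.4 kcal/mol at ωB97X-D/def2-SVP and 22.5 kcal/mol at ωB97M-V/def2-TZVP.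

Does a continuum medium move that barrier? Going from the gas phase to the SMD (solvation model based on density) continuum model of acetonitrile at B3LYP-D3(BJ)/def2-SVP, in electronic energy, moves the barrier, counted from the reactant at its lowest located minimum, by 0.2 kcal/mol, which counts as about the same.

Where does the step end? The computed answer is a reaction energy of -48.7 kcal/mol in enthalpy between the separate, relaxed molecules of the two sides at ωB97M-V/def2-TZVP//B3LYP-D3(BJ)/def2-SVP in the gas phase.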